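Which atoms of the diazo compound and the alkyne become bonded in this step, and what does each reacting atom carry? The groups at the reacting atoms can be read off the drawn reaction, `[CH2:5]=[N+:8]=[N-:9].COC(=O)[C:7]#[C:6]C(F)(F)F>>COC(=O)[C:7]1=[C:6](C(F)(F)F)[CH2:5][N:8]=[N:9]1`. The step drawn here, read from left to right, is a 1,3-dipolar cycloaddition of a diazo compound to an alkyne. In the diazo compound `[CH2:5]=[N+:8]=[N-:9]`, C5 is a methylene end carrying two hydrogens, N8 in the middle bears the formal positive charge, and the terminal N9 bears the formal negative charge. The alkyne `COC(=O)[C:7]#[C:6]C(F)(F)F` has C6 and C7 joined by the triple bond; C7 carries the methyl ester group through its carbonyl carbon, and C6 carries the trifluoromethyl group. Neither alkyne carbon bears a hydrogen. The product `COC(=O)[C:7]1=[C:6](C(F)(F)F)[CH2:5][N:8]=[N:9]1` is one molecule with a ring of five atoms, three carbons and two nitrogens. Two bonds form: C5-C6 joins the methylene end to the carbon with the trifluoromethyl group, and N9-C7 joins the terminal nitrogen to the carbon with the ester group. None breaks. C5-N8 drops to a single bond, and C6-C7, triple in the alkyne, is the carbon-carbon double bond of the ring. The formal charges on N8 and N9 are gone. Only the level of the energy changes: the geometries are those of B3LYP-D3(BJ)/def2-SVP; a reaction energy is the difference between the separate, relaxed molecules of the two sides; electronic energies in the gas phase are used throughout. For this step the calculation gives a reaction energy of -59.2 kcal/mol at B3LYP-D3(BJ)/def2-SVP and of -62.1 kcal/mol at ωB97M-V/def2-TZVP: a shift of -2.9 kcal/mol. For this class (479 counted steps), the shift has a median of -2.4 kcal/mol, eight of ten from -4.2 kcal/mol to -0.6 kcal/mol; this step is among those counted and lies inside that span. On a further step of the class, the estimate of the reaction energy at ωB97M-V/def2-TZVP is the value at B3LYP-D3(BJ)/def2-SVP less 2.4 kcal/mol, usually to within 1.8 kcal/mol (how far the span above reaches from its median); the margin tells how well the one level can stand in for the other in this class, not how accurate either is. For this step the rule yields -59.2 kcal/mol less 2.4 kcal/mol, that is -61.6 kcal/mol; the calculation at ωB97M-V/def2-TZVP has -62.1 kcal/mol; the difference, 0.5 kcal/mol, is inside the margin.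

How often such an estimate holds was counted on some computed cases of the class; for further cases it may hold less often.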